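In `C[SiH:6](C)[O:4]/[C:5](C(F)(F)F)=[CH:7]\[C:9](c1ccccn1)=[O:1]>>C[SiH:6](C)[O:1]/[C:9](c1ccccn1)=[CH:7]\[C:5](C(F)(F)F)=[O:4]`, O1-Si6 forms. O4-Si6 breaks. The step drawn here, read from left to right, is a 1,5-shift of a silyl group between the two oxygens of a silyl enol ether of a 1,3-dicarbonyl compound.

What does the reactant hold at these atoms? Si6 carries two methyl groups and one hydrogen, and its fourth bond goes to O4. O4 sits on C5, which also bears the trifluoromethyl group and is joined by a double bond to C7. C7 carries one hydrogen and a single bond to C9. C9 is the carbon of a ketone: it is doubly bonded to O1 and bears a pyridine ring, joined through the ring carbon next to the ring nitrogen. As drawn, O4 and C9 stand on the same side of the double bond between C5 and C7.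

What links the two oxygens? O4 and O1 are connected through the three carbons C5, C7 and C9, and silicon is bonded to only one oxygen at each end of the reaction.

Which groups stay where they are? The two methyl groups and the hydrogen remain on silicon, the trifluoromethyl group on C5, the pyridine ring on C9 and the hydrogen on C7.

What is new in `C[SiH:6](C)[O:1]/[C:9](=[CH:7]\[C:5](=[O:4])C(F)(F)F)c1ccccn1`? C9-C7 rises to a double bond and C5-O4 rises to a double bond, while O1-C9 drops to a single bond and C7-C5 drops to a single bond. The silyl group now stands on O1, and C5 is now the carbon of a ketone.

Counted from the reactant at its lowest located minimum: electronic energies, gas phase, geometries from B3LYP-D3(BJ)/def2-SVP throughout. This step's barrier reads 9.3 kcal/mol at B3LYP-D3(BJ)/def2-SVP and 9.9 kcal/mol at B3LYP-D3(BJ)/def2-TZVP, a move by +0.6 kcal/mol. The 49 steps of its class computed alike show +0.8 kcal/mol in the median for that change, eight of ten between +0.2 kcal/mol and +1.5 kcal/mol: this step lies inside that span. For a next step of this class computed alike: add the class's median to the barrier at B3LYP-D3(BJ)/def2-SVP and allow for 0.7 kcal/mol: so near the sum came to the barrier at B3LYP-D3(BJ)/def2-TZVP in eight of ten or more of these steps. For this step the sum is 10.1 kcal/mol and the barrier at B3LYP-D3(BJ)/def2-TZVP 9.9 kcal/mol: 0.2 kcal/mol apart, within the allowance.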